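In `N#CC[CH2:3][C:4][Cl:6]>>N#CC/[CH:3]=[CH:4]/[Cl:6]`, the bond H3-C4 has to form and the bond H3-C3 has to break. The step drawn here, read from left to right, is a 1,2-shift of hydrogen in a singlet carbene.

What is the starting molecule? It is an open chain of four carbons with a nitrogen at one end and a chlorine at the other. Read from the nitrogen, the chain runs through the cyano group to an unlabelled methylene carbon, then to C3, then to C4, and Cl6 ends it. There is no ring in it, and none appears on the right-hand side.

What sits at C4? This is the carbene carbon. It has two bonds, one to C3 and one to Cl6, and it bears no hydrogen on the left-hand side. Chlorine is the one substituent it carries.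

What sits at C3? It has four bonds: to H3, to a second hydrogen, to C4 and to the unlabelled methylene carbon. That methylene carbon bears two hydrogens and the cyano group, which is bonded to neither reacting atom. H3 leaves a carbon directly bonded to the one that receives it.

What is new on the right-hand side? H3-C4 is a new bond, and C3-C4 rises to a double bond, drawn with Cl6 and the methylene carbon trans across it. C4 now bears Cl6 and the former H3, and C3 bears its second hydrogen and the methylene carbon. C4-Cl6 is drawn as a single bond on both sides.

Counted from the reactant at its lowest located minimum: electronic energies, gas phase, geometries from B3LYP-D3(BJ)/def2-SVP throughout. Between B3LYP-D3(BJ)/def2-SVP and B3LYP-D3(BJ)/def2-TZVP this step's barrier moves by 0.0 kcal/mol: from 12.6 kcal/mol to 12.6 kcal/mol. In its class, 117 steps computed alike, the same change comes to +1.0 kcal/mol in the median and to between +0.3 kcal/mol and +1.8 kcal/mol in eight of ten: this step lies under the lower end of that span. Add the class's median to a barrier at B3LYP-D3(BJ)/def2-SVP: in eight of ten or more of these steps the sum lay within 0.8 kcal/mol of the barrier at B3LYP-D3(BJ)/def2-TZVP; on a next step of the class allow for as much. This step's own sum, 13.6 kcal/mol, misses its barrier at B3LYP-D3(BJ)/def2-TZVP by 1.0 kcal/mol: more than the allowance; with nothing added the two barriers lie 0.0 kcal/mol apart; this step is one of the 117 steps counted.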